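Start with what sits on and next to the reacting atoms in `C/[N+:1]([CH2-:8])=[CH:6]/C#N.C/[CH:2]=[CH:3]/[N+](=O)[O-]>>C[N:1]1[CH2:8][C@@H:3]([N+](=O)[O-])[C@H:2](C)[C@H:6]1C#N`. On the left you have an azomethine ylide, `[CH2-:8]/[N+:1](C)=[CH:6]\C#N`. Its centre is N1, which carries a methyl group and the formal positive charge. On one side of N1 stands C8, a methylene end with the formal negative charge, and on the other stands C6, which holds one hydrogen and the cyano group and is drawn doubly bonded to N1. The methyl group on N1 and the cyano group on C6 are drawn on opposite sides of that double bond.

Now the second partner, `C/[CH:2]=[CH:3]/[N+](=O)[O-]`. C2 carries a methyl group, C3 carries the nitro group, a double bond joins them, and the two groups are drawn on opposite sides of it.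

What has to happen to reach the product, `C[C@@H:2]1[C@@H:6](C#N)[N:1](C)[CH2:8][C@H:3]1[N+](=O)[O-]`? Follow the labels across the arrow. C6, the carbon with the cyano group, is bonded to C2, the carbon with the methyl group, and C8 is bonded to C3, the carbon with the nitro group. So two bonds form, C6-C2 and C8-C3, and C2-C3 drops to a single bond. C8-N1 is drawn single on both sides of the arrow. Which ring results? Count around it: N1, C8, C3, C2, C6 and back to N1, three atoms from the one partner and two from the other, so the product is a five-membered ring, a pyrrolidine. N1 keeps its methyl group, now with neither formal charge nor double bond, and each ring carbon keeps the group it came with: the cyano group on C6, the methyl group on C2, the nitro group on C3. You can also read three stereocentres off the product, at C2, C3 and C6. The saddle point of this step has the exo shape. How high is it?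

Each number in a solvent rests on single points at the gas-phase geometries, in electronic energy at B3LYP-D3(BJ)/def2-SVP, and is set against the gas phase; the barrier is counted from the complex of the two partners; up to 0.5 kcal/mol counts as about the same. The calculation gives this step a barrier of 11.2 kcal/mol in the gas phase. In acetonitrile the conductor-like model lowers the barrier by 6.7 kcal/mol and SMD lowers it by 6.0 kcal/mol. In toluene the conductor-like model lowers the barrier by 3.4 kcal/mol and SMD lowers it by 2.1 kcal/mol. In the conductor-like model the barrier comes out 3.3 kcal/mol lower in acetonitrile than in toluene. Charges are IAO charges. The labelled atoms are N1, C6 and C8 of the azomethine ylide and C2 and C3 of the nitroalkene; C6-C2 and C8-C3 are the new bonds at them, and C2-C3 drops to a single bond. Signs aside, the labelled atoms bear 0.11 e less charge at the transition state than at the reactant end of the path. Of every 100 steps computed alike whose labelled atoms bear over 0.10 e less charge, signs aside, at the transition state, acetonitrile in the conductor-like model lowers the barrier in 31, leaves it about the same in 36 and raises it in 33: this step is one of the 31 with the lower barrier; in SMD acetonitrile lowers this step's barrier.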